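Let us start where the forecaster started, with the drawing on the board: `CO[C:5]([O:4][C@@H:3](c1cccc(Cl)c1)[CH:7]=[CH2:8])=[CH2:6]>>CO[C:5](=[O:4])[CH2:6][CH2:8]/[CH:7]=[CH:3]\c1cccc(Cl)c1`. The forecaster thought at once of six reacting atoms closing into one cyclic array. It reasoned that no charges would be made or destroyed in this step. The barrier should then depend on how well the two partial bonds are stabilised inside that array.

Let us pause and read the drawing ourselves, slowly. C5 carries the methoxy group, the methylene carbon C6 and the oxygen O4. O4 leads on to C3, and C3 carries the chloroaryl ring and the alkene carbons C7 and C8. Going from left to right, C6-C8 forms and O4-C3 breaks. C5-O4 rises to a double bond and C3-C7 rises to a double bond. C6-C5 drops to a single bond and C7-C8 drops to a single bond. C5 ends up in the methyl ester, and the new alkene joins C7 to C3, right beside the ring. As drawn, from left to right, this step is a Claisen-type [3,3]-sigmatropic rearrangement of an allyl vinyl or allyl aryl ether, sulfide or amine.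

The forecaster reasoned that the methoxy group on C5 would make the forming ester carbonyl an easy sink. It argued that the chloroaryl ring on C3 would spread any partial positive or radical character at that carbon. The forecaster expected both groups to push the geometry toward long partial bonds. It expected a barrier below that of the unsubstituted parent as well. The forecaster reasoned that the boat path would make the transition state looser still. It concluded that bond breaking should have come about as far as bond making. The transition state should then stand roughly midway between reactant and product. It guessed one figure for the free-energy barrier and one distance each for C6-C8 and O4-C3.

Now we turn to the calculation, and we take the energies to begin with. What follows is free energy (low modes after Grimme, 1 M) at ωB97M-V/def2-TZVP on geometries from B3LYP-D3(BJ)/def2-SVP in the gas phase wherever nothing else is named, with each barrier counted from the reactant at its lowest located minimum. The transition state computed for this step is a boat; the chair lies lower in energy. We fix the two ends of the step with a reaction energy of -33.7 kcal/mol in free energy (low modes after Grimme, 1 M) between the separate, relaxed molecules of the two sides at ωB97M-V/def2-TZVP//B3LYP-D3(BJ)/def2-SVP in the gas phase. How high is the pass between those two ends? With the saddle point and the minima on both sides kept as optimised at B3LYP-D3(BJ)/def2-SVP, the barrier in free energy (low modes after Grimme, 1 M) above the reactant at its lowest located minimum in the gas phase comes to 20.3 kcal/mol at B3LYP-D3(BJ)/def2-SVP, 27.7 kcal/mol at M06-2X/def2-TZVP, 27.2 kcal/mol at ωB97X-D/def2-SVP, 26.3 kcal/mol at ωB97X-D/def2-TZVP and 26.9 kcal/mol at ωB97M-V/def2-TZVP. The blind forecast of 27.0 kcal/mol for the barrier in free energy (low modes after Grimme, 1 M) above the reactant at its lowest located minimum at ωB97M-V/def2-TZVP//B3LYP-D3(BJ)/def2-SVP in the gas phase was 0.1 kcal/mol too high, which counts as a hit.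

What does a continuum around the molecule do to that climb? Two continuum settings will do for the board. Going from the gas phase to the SMD (solvation model based on density) continuum model of acetonitrile at B3LYP-D3(BJ)/def2-SVP, in electronic energy, moves the barrier, counted from the reactant at its lowest located minimum, by 0.2 kcal/mol, which counts as about the same. Going from the gas phase to the SMD (solvation model based on density) continuum model of toluene at B3LYP-D3(BJ)/def2-SVP, in electronic energy, moves the barrier, counted from the reactant at its lowest located minimum, by 0.4 kcal/mol, which counts as about the same.

Let us go back to the geometry and take the carbon-oxygen bond that breaks. We start from O4-C3 measuring 1.43 Å at the reactant end of the path and arrive at O4-C3 measuring 1.89 Å at the transition state. The forecast of 2.10 Å for O4-C3 was 0.21 Å too long.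

The new carbon-carbon bond is the other half of the story. Its goal is C6-C8 measuring 1.54 Å at the product end of the path, and the optimised structure of the saddle has C6-C8 measuring 2.64 Å at the transition state. The forecast of 2.35 Å for C6-C8 was 0.29 Å too short.

How many stages are there on the way over? The path has a single stage.

Distances alone leave us wanting a second measure, so we write up the electronic side. By bond order is meant the Wiberg bond order in the IAO basis, by charge the IAO charge, at B3LYP-D3(BJ)/def2-SVP. On the board go a bond order of 0.19 for C6-C8 at the transition state and a bond order of 0.45 for O4-C3. The bonds of the ester carbonyl and the new alkene stand with a bond order of 1.30 for C5-O4 and a bond order of 1.27 for C3-C7. Beside them we write a bond order of 1.52 for C6-C5 and a bond order of 1.66 for C7-C8.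

Charges go up in pairs, each atom at the two points of the path. We set O4 with a charge of -0.36 e at the reactant end of the path beside O4 with a charge of -0.46 e at the transition state. In the same way we set C6 with a charge of -0.45 e at the reactant end of the path beside C6 with a charge of -0.38 e at the transition state.

So where along the path does the saddle stand? O4-C3 stands at 50% of its change in bond order, and C6-C8 stands at 19% of its change in bond order. At the transition state, C6-C8 is less advanced than O4-C3. Bond breaking has thus come further than bond making, against the forecast that the two would be about level. Along the path O4-C3 changes before C6-C8. On average the two forming and breaking bonds stand at 35% of their change in bond order at the transition state. The blind forecast that the transition state would be central does not hold: this is an early transition state.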